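The forecaster could see the structures and was handed the bonds that change, the level and the medium; what it could not see was any number of the calculation. The reaction as drawn is `C/[CH:5]=[C:4](/C)N.[H]/N=[C:1](\C)[NH2:9]>>[H]/N=[C:1](\C)[CH:5](C)[C:4](C)(N)[NH2:9]`. In it, partner A is `[H]/N=[C:1](\C)[NH2:9]`, which bears C1 and N9, and partner B is `C/[CH:5]=[C:4](/C)N`, which bears C4 and C5. On the drawing, C1-C5 forms, N9-C4 forms, C1-N9 breaks and C4-C5 drops to a single bond. At the transition state the reacting atoms C1, N9, C4 and C5 form a ring of four atoms. Three questions stand open: how high the climb is, how long the changing bonds are at the saddle, and where on the path the saddle lies.

The forecaster reasoned that a four-centre closure could not take advantage of good orbital overlap. It thought the nitrogen on C4 should push electron density onto C5 and make that carbon nucleophilic. It expected C1 to be somewhat electrophilic through its imine nitrogen, and it judged this help to be only moderate. The forecaster inferred a barrier from the four-centre closure and the moderate electronic help. It argued that N9 would give up its conjugation with the imine on reaching C4. It concluded that the step should be uphill overall. The forecaster inferred that the transition state should therefore be late, with the new bonds fairly well developed. It expected the forming C1-C5 to be shorter than an early-stage contact because the transition state would be late. It expected C1-N9 to be clearly stretched at the saddle.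

How high is the climb? A convention comes first: barriers are counted from the separated molecules; unless something else is named they are given in electronic energy, in the gas phase, at ωB97M-V/def2-TZVP//B3LYP-D3(BJ)/def2-SVP. A first answer is a 51.0 kcal/mol barrier in electronic energy above the separated molecules at B3LYP-D3(BJ)/def2-SVP in the gas phase. The second answer is a 53.0 kcal/mol barrier in electronic energy above the separated molecules at ωB97M-V/def2-TZVP//B3LYP-D3(BJ)/def2-SVP in the gas phase. The blind forecast of 45.0 kcal/mol for the barrier in electronic energy above the separated molecules at ωB97M-V/def2-TZVP//B3LYP-D3(BJ)/def2-SVP in the gas phase was 8.0 kcal/mol too low.

Who pays for that climb? Reaching the saddle geometry costs an electronic distortion energy of partner A of 46.8 kcal/mol at B3LYP-D3(BJ)/def2-SVP in the gas phase. For the second molecule the cost is an electronic distortion energy of partner B of 31.8 kcal/mol at B3LYP-D3(BJ)/def2-SVP in the gas phase. Against those costs stands an electronic interaction energy of -27.5 kcal/mol between the two distorted partners at the transition state at B3LYP-D3(BJ)/def2-SVP in the gas phase.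

What of the bonds themselves? The bond being made has its reference in the product, C1-C5 measuring 1.53 Å at the product end of the path. The optimised structure has C1-C5 measuring 1.66 Å at the transition state. The forecast of 2.05 Å for C1-C5 was 0.39 Å too long. The bond being given up starts as C1-N9 measuring 1.38 Å at the reactant end of the path. The saddle point has C1-N9 measuring 1.53 Å at the transition state. The forecast of 1.95 Å for C1-N9 was 0.42 Å too long. The remaining contact of N9 still needs a number, and the saddle point supplies N9-C4 measuring 1.95 Å.

Lengths need a scale of progress beside them. From here on, by bond order is meant the Wiberg bond order in the IAO basis, by charge the IAO charge, at B3LYP-D3(BJ)/def2-SVP. Which way does charge flow between the two molecules? The gap from the HOMO of partner B to the LUMO of partner A at B3LYP-D3(BJ)/def2-SVP, 6.2 eV, is smaller than the gap from the HOMO of partner A to the LUMO of partner B at B3LYP-D3(BJ)/def2-SVP, 7.5 eV. In the calculation, partner B has given up 0.32 e of charge at the transition state, and partner A has taken up 0.32 e of charge at the transition state.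

How far has each bond come? The three bonds show C1-C5 with a bond order of 0.79 at the transition state, N9-C4 with a bond order of 0.45 and C1-N9 with a bond order of 0.87. Bond by bond, C1-C5 has covered 81% of the way to its product bond order. Next, N9-C4 has covered 46% of the way to its product bond order, and C1-N9 has covered 25% of the way to its product bond order. The three forming and breaking bonds have made 51% of their change in bond order on average. The blind forecast that the transition state would be late does not hold: the transition state is central.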